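`COc1c[nH:3][c:7](=[O:8])cn1.[OH2:9]`

Look at the drawing and start with the ring. It has six atoms, two of them nitrogen. N3 carries a hydrogen, H3, and sits right beside C7. C7 carries the oxygen O8 as a carbonyl group, so the chain to keep in mind runs H3, N3, C7, O8. The other neighbour of N3 is a ring carbon with a hydrogen on it, and the carbon behind that one bears a methoxy group. The second partner is a water molecule, with O9 holding H9. Here is the whole reaction, labels included: `COc1c[nH:3][c:7](=[O:8])cn1.[OH2:9]>>COc1c[n:3][c:7]([OH:8])cn1.[OH2:9]`.

The step drawn here, read from left to right, is a tautomerisation by a 1,3-proton shift over one relay molecule.

Now read off what the two sides demand. Compare the left side with the right, and you see each hydrogen changing partner. H3 leaves N3 and ends on O9; H9 leaves O9 and ends on O8. In bond terms, H3-O9 forms and O8-H9 forms, and H3-N3 breaks and O9-H9 breaks. So two bonds form and two break. On the right, C7-O8 drops to a single bond. You now have four bonds to follow and one oxygen, O9, that both takes and gives a hydrogen.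

Two conventions for the numbers ahead. Energies are given in electronic energy at B3LYP-D3(BJ)/ma-def2-SVP (with p functions on hydrogen) in a conductor-like polarizable continuum model of water, unless something else is named, and a barrier is counted from the complex of the two partners; the geometries were optimised in that medium too. Bond orders are Wiberg bond orders in the IAO basis and charges are IAO charges.

Start from the reactant end and keep your eye on H3 and H9 and on the four bonds they belong to. In the calculation, at 24% of the stretch of the path in which the bonds change the electronic energy at B3LYP-D3(BJ)/ma-def2-SVP (with p functions on hydrogen) in a conductor-like polarizable continuum model of water is 4.1 kcal/mol above the complex of the two partners, with H3-O9 at 1.61 Å (bond order 0.14), O8-H9 at 1.56 Å (0.18), H3-N3 at 1.05 Å (0.74), O9-H9 at 1.00 Å (0.70).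

Where does the transition state lie? 50% of the stretch of the path in which the bonds change lies before the transition state. How far have the bond changes come by then? Judged by how far the bond changes have come at the transition state, 49% on average (under 40% early, over 60% late), the transition state is central; the per cent of the stretch says where it lies on the way, which is another measure. And how high is that saddle point? The calculation finds a 13.8 kcal/mol barrier at B3LYP-D3(BJ)/ma-def2-SVP (with p functions on hydrogen) in a conductor-like polarizable continuum model of water, in electronic energy, above the complex of the two partners. Beside it stands a 14.4 kcal/mol barrier at ωB97M-V/def2-TZVP//B3LYP-D3(BJ)/ma-def2-SVP (with p functions on hydrogen) in a conductor-like polarizable continuum model of water, in electronic energy, above the complex of the two partners.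

Now take O8-H9 and O9-H9, the two bonds that belong to H9. Do they change together or one after the other? Along the path O8-H9 and O9-H9 change together. For the two bonds of H3, H3-O9 reaches half of its change at 48% of the stretch of the path in which the bonds change, and H3-N3 reaches half of its change at 49% of that stretch. The path has a single stage.

Go on past the saddle point and look again at H3 on O9 and H9 on O8. There, at 96% of the stretch of the path in which the bonds change the electronic energy at B3LYP-D3(BJ)/ma-def2-SVP (with p functions on hydrogen) in a conductor-like polarizable continuum model of water is 1.9 kcal/mol above the complex of the two partners, with H3-O9 at 0.99 Å (bond order 0.72), O8-H9 at 1.00 Å (0.71), H3-N3 at 1.73 Å (0.15), O9-H9 at 1.66 Å (0.15). Over the whole step the calculation arrives at a 0.8 kcal/mol reaction energy at B3LYP-D3(BJ)/ma-def2-SVP (with p functions on hydrogen) in a conductor-like polarizable continuum model of water, in electronic energy, between the minima at the two ends of the path.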